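`O=S(=O)(c1ccccc1)[CH:8]=[N+:6]=[N-:7].CO[C:5]#[CH:9]>>CO[C:5]1=[CH:9][N:7]=[N:6][C@H:8]1S(=O)(=O)c1ccccc1`

`COC(=O)[CH:8]=[N+:6]=[N-:7].CO[C:5]#[CH:9]>>COC(=O)[C@@H:8]1[N:6]=[N:7][CH:9]=[C:5]1OC`

Taken from left to right as drawn, each of the two reactions is a 1,3-dipolar cycloaddition of a diazo compound to an alkyne.

The phenylsulfonyl member and the methoxycarbonyl member share one partner on the left-hand side: the alkyne, with its methoxy group on C5 and its hydrogen on C9. The other partner in each is a diazo compound, a chain of C8, N6 and N7 with a positive formal charge on N6 and a negative one on N7; C8 carries one hydrogen and one further group. Each right-hand side is a single molecule holding a five-membered ring of C5, C9, N7, N6 and C8. Two new bonds join the two molecules of the left-hand side: C8-C5 forms, and N7-C9 forms. The C8-N6 double bond drops to a single bond, and the C5-C9 triple bond drops to a double bond. The formal charges on N6 and N7 are gone on the right-hand side, and C8 is drawn there as a stereocentre. The one group changed between the members sits on C8, on both sides of the reaction. In the phenylsulfonyl member it is a phenylsulfonyl group, bound to C8 through sulfur; in the methoxycarbonyl member it is a methoxycarbonyl group, bound to C8 through its carbonyl carbon. The group thus stands on an atom whose bonds change: C8 is one end of C8-C5 and of C8-N6.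

Neither the kind of energy nor the medium changes: each number is an electronic reaction energy in the gas phase; reactants and products keep the structures optimised at B3LYP-D3(BJ)/def2-SVP, at whichever level their energy is computed; right-hand side less left-hand side, taken between the separate, relaxed molecules of the two sides: that is either member's reaction energy; which member has the lower, that is the more negative, reaction energy is said only for differences above 1.0 kcal/mol.

At B3LYP-D3(BJ)/def2-SVP the reaction energy of the phenylsulfonyl member is -65.1 kcal/mol and that of the methoxycarbonyl member -54.8 kcal/mol: the phenylsulfonyl member is lower in reaction energy by 10.3 kcal/mol.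

Taken at B3LYP-D3(BJ)/def2-TZVP, the reaction energy is -57.5 kcal/mol in the phenylsulfonyl member's case and -49.3 kcal/mol in the methoxycarbonyl member's: the phenylsulfonyl member is lower in reaction energy by 8.2 kcal/mol.

The methoxycarbonyl member's reaction energy less the phenylsulfonyl member's equals the energy of an exchange on paper, in which the methoxycarbonyl member's reaction runs forwards and the phenylsulfonyl member's backwards.

Putting B3LYP-D3(BJ)/def2-TZVP in place of B3LYP-D3(BJ)/def2-SVP shifts the phenylsulfonyl member's reaction energy by +7.6 kcal/mol and the methoxycarbonyl member's by +5.5 kcal/mol; the difference between the two changes by 2.1 kcal/mol, from +10.3 kcal/mol to +8.2 kcal/mol.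

In this class, where 566 pairs of 491 reactions are counted, a pair's difference changes by a median of 0.6 kcal/mol, against 5.3 kcal/mol for a reaction energy alone, both as sizes; in eight pairs out of ten the change is 1.2 kcal/mol or less; of 448 pairs with a lower member at B3LYP-D3(BJ)/def2-SVP, that member is still the lower at B3LYP-D3(BJ)/def2-TZVP in 390, the other one in 3, and the call is too close in 55; this pair is one of the pairs counted for the class.

On a further pair from this class, the difference at B3LYP-D3(BJ)/def2-SVP is kept as the estimate at B3LYP-D3(BJ)/def2-TZVP, with 1.2 kcal/mol either way covering eight cases out of ten; of the 448 ranked pairs the ranking survives in 390; a difference changes by 0.6 kcal/mol in the median, a reaction energy on its own shifts by 5.3 kcal/mol: at least twice as much; the accuracy of either level is not what these counts test.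

Held against that rule, this pair's difference changes by 2.1 kcal/mol, outside the rule's 1.2 kcal/mol; the phenylsulfonyl member stays the lower member, at B3LYP-D3(BJ)/def2-SVP and at B3LYP-D3(BJ)/def2-TZVP.

How often such an estimate holds was counted on some computed cases of the class; for further cases it may hold less often.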